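Let us begin with what the four paths share. The diene is `F[C:5]([CH:4]=[CH2:2])=[CH2:3]`, with fluorine on C5, and its two methylene ends are C2 and C3. The alkene is `C/[CH:1]=[CH:8]/C#N`, with the methyl group on C1 and the cyano group on C8. In every path the reacting atoms form a ring of six atoms at the transition state, and the product is a cyclohexene. In every path C4-C5 rises to a double bond. C2-C4 and C5-C3 each go the opposite way, and each drops to a single bond. The bond between C1 and C8 ends as a ring single bond in all four products.

Now the fork. The alkene can meet the diene in two orientations. In the para pairing the new bonds are C2-C8 and C3-C1, which gives `C[C@H:1]1[CH2:3][C:5](F)=[CH:4][CH2:2][C@@H:8]1C#N`. In the meta pairing the new bonds are C2-C1 and C3-C8, which gives a product drawn as `C[C@H]1CC=C(F)C[C@@H]1C#N` for the endo approach and `C[C@@H]1CC=C(F)C[C@H]1C#N` for the exo approach. These are mirror images, and each approach gives both. Each pairing comes in an endo and an exo form, and that makes four transition states from one pair of molecules. We write three questions on the board. How far has each new bond come at each saddle point? How high does each saddle point stand above the common zero? And how large is the gap between the two that stand closest to the bottom?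

We take the bonds before the energies, and one convention is needed: bond orders are Wiberg bond orders in the IAO basis, at B3LYP-D3(BJ)/def2-SVP. On the endo para path, C2-C8 stands at 30% of its change in bond order at the transition state of the endo para path, and C3-C1 stands at 42% of its change in bond order. That saddle point has a synchronicity of 0.83 at the transition state of the endo para path.

Next to it we write endo meta, where the partners of C2 and C3 are exchanged. Here C2-C1 stands at 40% of its change in bond order at the transition state of the endo meta path, and C3-C8 stands at 31% of its change in bond order. We note beside it a synchronicity of 0.87 at the transition state of the endo meta path.

Then exo meta, with the same two new bonds. In the optimised structure C2-C1 stands at 44% of its change in bond order at the transition state of the exo meta path, and C3-C8 stands at 31% of its change in bond order. The companion figure is a synchronicity of 0.83 at the transition state of the exo meta path.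

Finally exo para, which returns to the bonds of our opening case. There C2-C8 stands at 30% of its change in bond order at the transition state of the exo para path, and C3-C1 stands at 44% of its change in bond order. This one shows a synchronicity of 0.80 at the transition state of the exo para path.

Where along the way do these four saddle points lie? On that question, the transition state is early in all four paths.

Now we need energies, and we fix the convention once: the level is ωB97M-V/def2-TZVP//B3LYP-D3(BJ)/def2-SVP in the gas phase and the energies are given in electronic energy, unless something else is named; a barrier is counted from the separated molecules. What does ring closure give back in each case? The four products come out as follows, in rising order of the reaction energy in electronic energy between the separate, relaxed molecules of the two sides at ωB97M-V/def2-TZVP//B3LYP-D3(BJ)/def2-SVP in the gas phase: the endo para path, -45.9 kcal/mol, and the exo para path, -45.9 kcal/mol, and the endo meta path, -45.3 kcal/mol, and the exo meta path, -45.3 kcal/mol, about the same.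

Then the heights of the saddle points, all from the same separated diene and alkene. The calculation places them in rising order of the barrier in electronic energy above the separated molecules at ωB97M-V/def2-TZVP//B3LYP-D3(BJ)/def2-SVP in the gas phase: the exo para path, 21.0 kcal/mol; the exo meta path, 22.6 kcal/mol, and the endo para path, 23.0 kcal/mol, about the same; the endo meta path, 24.1 kcal/mol. Across the whole set we have a range of 3.1 kcal/mol between the lowest and the highest value of the barrier in electronic energy above the separated molecules at ωB97M-V/def2-TZVP//B3LYP-D3(BJ)/def2-SVP in the gas phase in the series.

Within the para pairing we can set the two approaches side by side: the barrier in electronic energy above the separated molecules at ωB97M-V/def2-TZVP//B3LYP-D3(BJ)/def2-SVP in the gas phase of the exo para path lies 2.0 kcal/mol below that of the endo para path.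

That leaves the verdict and its gap. Of these four, the exo para path is favoured over the exo meta path, of the paths computed. As for the margin between those two, the barrier in electronic energy above the separated molecules at ωB97M-V/def2-TZVP//B3LYP-D3(BJ)/def2-SVP in the gas phase of the exo meta path lies 1.6 kcal/mol above that of the exo para path.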